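`C[C:8](=O)[O:2]/[C:4](C)=[N:9]/c1cccc(C#N)c1>>C[C:8](=O)[N:9](c1cccc(C#N)c1)[C:4](C)=[O:2]`

`COC/[N:9]=[C:4](\C)[O:2][C:8](C)=O>>COC[N:9]([C:4](C)=[O:2])[C:8](C)=O`

The two reactions drawn here belong to one class: read from left to right, each is a Mumm rearrangement.

Same in both: the reacting core and its atom labels. In the 3-cyanophenyl member and in the methoxymethyl member alike, the reactant is an isoimide. C4 carries a methyl group, a double bond to N9 and a single bond to O2, and O2 carries an acetyl group whose carbonyl carbon is C8. The bond N9-C8 forms and the bond O2-C8 breaks. In the same step, C4-O2 rises to a double bond and C4-N9 drops to a single bond.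

The one change is the group on N9. It sits directly on a reacting atom: N9 is where the new bond to C8 forms, and the group stays attached to N9 from reactant to product. In the 3-cyanophenyl member, N9 is bonded to a carbon of a benzene ring, and the cyano group stands further off, meta to that ring carbon. In the methoxymethyl member, N9 is bonded to a methylene carbon, which carries a methoxy group through its oxygen.

Each product is an open-chain imide. N9 is bonded to two acetyl groups, one through C4, with O2 as its carbonyl oxygen, and one through C8. Its third bond goes to the 3-cyanophenyl group in one member and to the methoxymethyl group in the other.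

At 1.0 kcal/mol or less a gap counts as too close to call; no structure is optimised anew for either level: the geometries are those of B3LYP-D3(BJ)/def2-SVP; the two barriers have one kind of zero: the reactant at its lowest located minimum; the barriers are told in electronic energy, in the gas phase.

The barriers at B3LYP/def2-SVP are 18.8 kcal/mol for the 3-cyanophenyl member and 16.7 kcal/mol for the methoxymethyl member, a gap of 2.1 kcal/mol with the methoxymethyl member as the lower.

At B3LYP-D3(BJ)/def2-SVP, the 3-cyanophenyl member has a barrier of 17.8 kcal/mol and the methoxymethyl member one of 16.4 kcal/mol; between the two lies a gap of 1.4 kcal/mol, the methoxymethyl member being the lower.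

Set against B3LYP/def2-SVP, B3LYP-D3(BJ)/def2-SVP moves the 3-cyanophenyl member's barrier by -1.0 kcal/mol and the methoxymethyl member's by -0.3 kcal/mol; with its sign, as the methoxymethyl member's barrier less the 3-cyanophenyl member's, the gap reads -2.1 kcal/mol and then -1.4 kcal/mol: a move of 0.7 kcal/mol.

With 136 pairs of 109 reactions of this class counted, the median size of a barrier's move is 1.3 kcal/mol, that of a gap's move 0.6 kcal/mol; 1.4 kcal/mol or less holds for eight of ten gaps; the order that is called at B3LYP/def2-SVP, in 92 pairs, stands at B3LYP-D3(BJ)/def2-SVP in 67, is turned round in none and is too close to call in 25; this pair is one of those counted.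

If a further pair of this class is in question, what the gap is at B3LYP/def2-SVP serves as the estimate at B3LYP-D3(BJ)/def2-SVP, and 1.4 kcal/mol is what eight of ten keep within; a single barrier is another matter: its median move, 1.3 kcal/mol, is at least twice the gap's, 0.6 kcal/mol; how true either level is lies outside these numbers.

Worked on this pair: a move of 0.7 kcal/mol, within the 1.4 kcal/mol that eight of ten keep; the pair's order holds: the methoxymethyl member has the lower barrier at B3LYP/def2-SVP and at B3LYP-D3(BJ)/def2-SVP.

How often such an estimate holds was counted on some computed cases of the class; for further cases it may hold less often.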